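Study notes on one step, drawn in full: `COC(OC)[C:6](=[CH2:7])[CH2:8][S@@:5](C)=[O:9]>>COC(OC)[C:6]([CH2:7][O:9][S:5]C)=[CH2:8]`.

The forecaster pictured O9 swinging over onto C7, with C8-S5 letting go and the double bond shifting from C7-C6 to C6-C8.

The step drawn here, read from left to right, is a [2,3]-sigmatropic rearrangement of an allylic sulfoxide or selenoxide (the Mislow-Evans type).

Before going on, I want the drawing straight in my own head. On the left, S5 carries a methyl group and O9, and its remaining carbon neighbour is C8. C8 is a methylene joined to S5 and to C6. C6 carries the dimethoxymethyl group and has a double bond to the methylene end C7. On the right, C7 is bonded to O9, O9 is bonded to S5, and S5 still has its methyl group. C6 still carries the dimethoxymethyl group, and its double bond now goes to C8. So C7-O9 forms and C8-S5 breaks. C7-C6 drops to a single bond, C6-C8 rises to a double bond, and S5-O9 drops to a single bond. Walking round the reacting atoms: S5 to O9, O9 to C7, C7 to C6, C6 to C8, and C8 back to S5. The transition state has these atoms in a ring of five.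

I want to carry three questions forward: how high the barrier is, how long the two changing bonds are at the saddle point, and where that saddle point sits along the path.

The forecaster assumed that the pyramidal sulfur would already hold O9 near the alkene and that little reorganization would be needed. The forecaster inferred its barrier estimate from good alignment of the electrons in a small ring. For the forming bond, the forecaster reasoned that C7-O9 would still be stretched well beyond its length in the product. For the breaking bond, the forecaster reasoned that C8-S5 would be lengthened from a normal single bond. The forecaster reasoned that trading away the strong sulfinyl bond would leave the product somewhat less stable than the reactant. The forecaster judged that the geometry would be balanced and not clearly product-like. It concluded that the transition state should be central, with both partial bonds considerably stretched.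

Now the calculation, beginning with the overall form of the path. The path runs in one stage.

The level is ωB97M-V/def2-TZVP//B3LYP-D3(BJ)/def2-SVP in the gas phase and the energies are given in electronic energy, unless something else is named; a barrier is counted from the minimum at the reactant end of the path.

Energetically, the step comes with a 1.7 kcal/mol reaction energy in electronic energy between the minima at the two ends of the path at ωB97M-V/def2-TZVP//B3LYP-D3(BJ)/def2-SVP in the gas phase. The climb comes out as a barrier of 25.1 kcal/mol in electronic energy above the minimum at the reactant end of the path at ωB97M-V/def2-TZVP//B3LYP-D3(BJ)/def2-SVP in the gas phase. The blind forecast of 22.0 kcal/mol for the barrier in electronic energy above the minimum at the reactant end of the path at ωB97M-V/def2-TZVP//B3LYP-D3(BJ)/def2-SVP in the gas phase came out 3.1 kcal/mol too low.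

Geometry next, starting with the carbon-oxygen bond. The optimised structures have C7-O9 at 1.44 Å at the product end of the path and C7-O9 at 2.05 Å at the transition state. The forecast of 2.05 Å for C7-O9 came out exactly right, which counts as a hit.

Then the carbon-sulfur bond, where the path opens with C8-S5 at 1.92 Å at the reactant end of the path and arrives at C8-S5 at 2.52 Å at the transition state. The forecast of 2.40 Å for C8-S5 came out 0.12 Å too short, which counts as a hit.

Lengths are one measure of the saddle point, and bond orders are another. By bond order is meant the Wiberg bond order in the IAO basis, by charge the IAO charge, at B3LYP-D3(BJ)/def2-SVP. The two bonds that form and break show C7-O9 with a bond order of 0.38 at the transition state and C8-S5 with a bond order of 0.34. The rest of the ring has C6-C8 with a bond order of 1.47, C7-C6 with a bond order of 1.42 and S5-O9 with a bond order of 1.15.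

Charges now, atom by atom, as pairs. Sulfur has a charge of 1.00 e on S5 at the reactant end of the path and then a charge of 0.64 e on S5 at the transition state. The oxygen has a charge of -0.86 e on O9 at the reactant end of the path and then a charge of -0.68 e on O9 at the transition state. The alkene end has a charge of -0.26 e on C7 at the reactant end of the path and then a charge of -0.16 e on C7 at the transition state. The methylene bound to sulfur has a charge of -0.38 e on C8 at the reactant end of the path and then a charge of -0.28 e on C8 at the transition state.

How far have the two bonds come? C7-O9 stands at 39% of its change in bond order, and C8-S5 stands at 58% of its change in bond order. The two forming and breaking bonds have made 48% of their change in bond order on average. At the transition state, C8-S5 is further along than C7-O9. The blind forecast that the transition state would be central holds: the saddle point is central.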